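`C/[CH:4]=[N+:1](/C)[O-:3].C/[N:9]=[CH:2]/CC(F)(F)F`

Two new bonds, C4-N9 and O3-C2, have to be made in `C/[CH:4]=[N+:1](/C)[O-:3].C/[N:9]=[CH:2]/CC(F)(F)F>>C[C@H:4]1[N:1](C)[O:3][C@@H:2](CC(F)(F)F)[N:9]1C`. The step drawn here, read from left to right, is a 1,3-dipolar cycloaddition of a nitrone to an imine. No bond is broken outright in this drawing. C4-N1 drops to a single bond, and N9-C2 drops to a single bond. The left-hand molecule is the nitrone. Its carbon, C4, bears one hydrogen and a methyl group and is double-bonded to N1. N1 bears another methyl group and the oxygen O3, and the drawing puts a formal positive charge on N1 and a formal negative charge on O3. The three atoms C4, N1 and O3 make up the reacting chain of this partner, with C4 and O3 as its two ends. The right-hand molecule is the imine, which carries no formal charge. Its nitrogen, N9, bears a methyl group and is double-bonded to C2. C2 bears one hydrogen and a methylene group, and that methylene carries the trifluoromethyl group. The two ends of the nitrone meet the two atoms of the imine: C4 joins N9, and O3 joins C2. The product holds a new ring of five atoms, with both formal charges gone and no double bond left. C4 now bears N9 beside its hydrogen, methyl group and N1. C2 now bears O3 beside its hydrogen, its methylene group and N9. Both carbons are drawn as stereocentres with a defined configuration. On geometries from B3LYP-D3(BJ)/def2-SVP throughout: electronic energies in the gas phase, with barriers from the separated molecules. 16.4 kcal/mol at B3LYP/def2-SVP, 7.3 kcal/mol at B3LYP-D3(BJ)/def2-SVP: this step's barrier moves by -9.1 kcal/mol between the two. The 56 steps of its class computed alike show -8.0 kcal/mol in the median for that change, eight of ten between -9.1 kcal/mol and -6.7 kcal/mol: this step lies at the lower edge of that span. In eight of ten or more of these steps the class's median, added to the barrier at B3LYP/def2-SVP, gave the barrier at B3LYP-D3(BJ)/def2-SVP to within 1.3 kcal/mol: on a next step of the class computed alike allow for that much. For this step the sum is 8.4 kcal/mol and the barrier at B3LYP-D3(BJ)/def2-SVP 7.3 kcal/mol: 1.1 kcal/mol apart, within the allowance; taken as it is, the barrier at B3LYP/def2-SVP misses that at B3LYP-D3(BJ)/def2-SVP by 9.1 kcal/mol; this step is itself among the 56 steps counted.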